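On the nitrone `C[C:8]1=[N+:1]([O-:6])CCC1`, C8 carries a methyl group and belongs to a five-membered ring that also holds N1; N1 bears the positive formal charge and O6 the negative one. The partner is a terminal alkyne: in `c1coc(C[C:4]#[CH:9])n1`, C9 is the end carbon with its hydrogen, and C4 carries a methylene group. The same nitrone enters all four members, and every alkyne has that methylene on C4. What varies stands on the methylene: an oxazol-2-yl ring in the alkyne just drawn, a methoxymethyl group in `[CH:9]#[C:4]CCOC`, a methoxycarbonyloxy group in `[CH:9]#[C:4]COC(=O)OC` and a 3-furyl ring in `[CH:9]#[C:4]Cc1ccoc1`. The varied group is bonded to no reacting atom in any member, as the methylene stands between it and C4.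

The reaction as drawn for the oxazol-2-yl member is `C[C:8]1=[N+:1]([O-:6])CCC1.c1coc(C[C:4]#[CH:9])n1>>C[C@:8]12CCC[N:1]1[O:6][C:4](Cc1ncco1)=[CH:9]2`. In each member two bonds form, C8-C9 and O6-C4, and C8, N1, O6, C4 and C9 make up a ring of five atoms at the transition state. The double bond C8-N1 drops to a single bond, and the triple bond C9-C4 becomes a double bond in the product. In that product, here `C[C@@:8]12[CH:9]=[C:4](Cc3ncco3)[O:6][N:1]1CCC2`, the new five-membered ring shares C8 and N1 with the old ring.

As drawn, the members fall into two pairs by the kind of group. The oxazol-2-yl and 3-furyl members carry a five-membered ring joined to the methylene through a ring carbon, whereas the methoxymethyl and methoxycarbonyloxy members carry an open chain with oxygen in it. A second grouping goes by the atom bound to the methylene: carbon in the oxazol-2-yl, 3-furyl and methoxymethyl members, oxygen in the methoxycarbonyloxy member. In the oxazol-2-yl ring, the attached carbon lies between the ring oxygen and the ring nitrogen; in the 3-furyl ring, one further carbon separates it from the ring oxygen.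

Four questions are open. How high is the barrier in each member? Does the reaction energy vary with it? How long are the two forming bonds at the transition state? What charges stand on C9 and C4 there?

For the energies, unless the sentence names something else, read every energy as electronic energy at ωB97M-V/def2-TZVP on geometries from B3LYP-D3(BJ)/def2-SVP in the gas phase and every barrier as measured from the separated molecules. Two members come first, one with a ring and one with an open chain: the barrier in electronic energy above the separated molecules at ωB97M-V/def2-TZVP//B3LYP-D3(BJ)/def2-SVP in the gas phase for the oxazol-2-yl member, 11.6 kcal/mol, is lower than that for the methoxymethyl member, 13.6 kcal/mol. With the methoxycarbonyloxy group on the methylene, the lowest barrier in electronic energy above the separated molecules at ωB97M-V/def2-TZVP//B3LYP-D3(BJ)/def2-SVP in the gas phase in the series is 10.5 kcal/mol, for the methoxycarbonyloxy member. For the remaining ring, the calculation gives a barrier of 12.6 kcal/mol in electronic energy above the separated molecules at ωB97M-V/def2-TZVP//B3LYP-D3(BJ)/def2-SVP in the gas phase for the 3-furyl member. The four barriers span a range of 3.1 kcal/mol between the lowest and the highest value of the barrier in electronic energy above the separated molecules at ωB97M-V/def2-TZVP//B3LYP-D3(BJ)/def2-SVP in the gas phase in the series.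

Does the reaction energy vary from member to member along with the barrier? In rising order of the reaction energy in electronic energy between the separate, relaxed molecules of the two sides at ωB97M-V/def2-TZVP//B3LYP-D3(BJ)/def2-SVP in the gas phase: the methoxycarbonyloxy member, -50.5 kcal/mol, and the oxazol-2-yl member, -50.4 kcal/mol, and the 3-furyl member, -50.0 kcal/mol, about the same; the methoxymethyl member, -47.9 kcal/mol.

Next comes the transition state itself. For bonds and atoms at that point, the charges are IAO charges and the bond orders are of Wiberg's kind, in the IAO basis, at B3LYP-D3(BJ)/def2-SVP. The transition state is early in all four members. How long are the two forming bonds there? The optimised structures have C8-C9 at 2.14 Å and O6-C4 at 2.13 Å at the transition state of the methoxycarbonyloxy member, beside C8-C9 at 2.18 Å and O6-C4 at 2.10 Å at the transition state of the oxazol-2-yl member. The other two pairs of distances are C8-C9 at 2.15 Å and O6-C4 at 2.14 Å at the transition state of the 3-furyl member, with C8-C9 at 2.17 Å and O6-C4 at 2.12 Å at the transition state of the methoxymethyl member.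

What charges stand on the two alkyne carbons at the same point? One pair is C9 with a charge of -0.30 e and C4 with a charge of 0.03 e. Alongside it stand C9 with a charge of -0.28 e at the transition state of the methoxycarbonyloxy member and C4 with a charge of 0.01 e. A third pair is C9 with a charge of -0.30 e at the transition state of the 3-furyl member and C4 with a charge of 0.03 e. The fourth is C9 with a charge of -0.28 e at the transition state of the oxazol-2-yl member and C4 with a charge of 0.03 e.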